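The reactant `C[c:2]1[cH:5][cH:9][c:1](O)[nH]1` is a five-membered ring of four carbons and one nitrogen. The nitrogen carries a hydrogen and is bonded to both C1 and C2. C1 bears a hydroxyl group and C2 bears a methyl group; the two remaining ring carbons, C9 next to C1 and C5 next to C2, each carry one hydrogen. In the product `C[C@:2]12[CH:5]=[CH:9][C@@:1]1(O)N2` the same atoms are joined in another way. C1-C2 forms across the ring, so the nitrogen, C1 and C2 now make up a three-membered ring, while C1, C2, C5 and C9 make up a four-membered ring that shares the new bond with it. As drawn, C1-C9 drops to a single bond, C2-C5 drops to a single bond, and C9-C5 rises to a double bond. The hydroxyl and methyl groups stay where they were and end on the two carbons common to both small rings. At the saddle point the reacting atoms C1 and C2 form a ring of three atoms with the spectator nitrogen, while the changing bonds make up the four-membered ring of C1, C2, C5 and C9. In labelled form the step is `C[c:2]1[nH][c:1](O)[cH:9][cH:5]1>>C[C@@:2]12N[C@:1]1(O)[CH:9]=[CH:5]2`.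

How high is the climb to that saddle point, and how does the number move when the level of theory is changed while the structures are kept? An answer needs a convention: unless something else is named, an energy here is an electronic energy at B3LYP-D3(BJ)/def2-SVP in the gas phase, and a barrier is counted from the minimum at the reactant end of the path. The calculation gives a barrier of 98.8 kcal/mol in electronic energy above the minimum at the reactant end of the path at B3LYP-D3(BJ)/def2-SVP in the gas phase. The far end of the path is described by a reaction energy of 80.0 kcal/mol in electronic energy between the minima at the two ends of the path at B3LYP-D3(BJ)/def2-SVP in the gas phase.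

What does the dispersion term contribute? Leaving it out, the calculation gives a barrier of 98.9 kcal/mol in electronic energy above the minimum at the reactant end of the path at B3LYP/def2-SVP//B3LYP-D3(BJ)/def2-SVP in the gas phase. Put as a shift, at B3LYP-D3(BJ)/def2-SVP, in electronic energy, the D3(BJ) dispersion term moves the barrier, counted from the minimum at the reactant end of the path, by 0.1 kcal/mol, which counts as about the same. For the product side the same level yields a reaction energy of 79.9 kcal/mol in electronic energy between the minima at the two ends of the path at B3LYP/def2-SVP//B3LYP-D3(BJ)/def2-SVP in the gas phase.

The next level changes both functional and basis set, and the calculation gives a barrier of 96.7 kcal/mol in electronic energy above the minimum at the reactant end of the path at M06-2X/def2-TZVP//B3LYP-D3(BJ)/def2-SVP in the gas phase. Against the geometry's own level, in electronic energy in the gas phase, the change from B3LYP-D3(BJ)/def2-SVP to M06-2X/def2-TZVP//B3LYP-D3(BJ)/def2-SVP lowers the barrier, counted from the minimum at the reactant end of the path, by 2.1 kcal/mol. Beside it stands a reaction energy of 74.3 kcal/mol in electronic energy between the minima at the two ends of the path at M06-2X/def2-TZVP//B3LYP-D3(BJ)/def2-SVP in the gas phase.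

The remaining level keeps that second basis set, and here the calculation gives a barrier of 95.8 kcal/mol in electronic energy above the minimum at the reactant end of the path at ωB97M-V/def2-TZVP//B3LYP-D3(BJ)/def2-SVP in the gas phase. The product end comes out with a reaction energy of 73.1 kcal/mol in electronic energy between the minima at the two ends of the path at ωB97M-V/def2-TZVP//B3LYP-D3(BJ)/def2-SVP in the gas phase. Against the geometry's own level, in electronic energy in the gas phase, the change from B3LYP-D3(BJ)/def2-SVP to ωB97M-V/def2-TZVP//B3LYP-D3(BJ)/def2-SVP lowers the barrier, counted from the minimum at the reactant end of the path, by 2.9 kcal/mol.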